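The reaction `CO/[CH:8]=[CH:3]/CCC/[CH:7]=[C:9](\F)[CH:6]=[CH2:4]>>CO[C@H:8]1[CH2:4][CH:6]=[C:9](F)[C@@H:7]2CCC[C@@H:3]21` asks for two new bonds, C4-C8 and C7-C3. None of the drawn bonds breaks outright: C8-C3, C4-C6 and C9-C7 each drop to a single bond, and C6-C9 rises to a double bond. The four carbons C7, C9, C6 and C4 make up the conjugated chain, and C8 and C3 carry the other double bond. The methoxy group stands on C8, the fluorine stands on C9, and a chain of three methylene groups links C3 to C7. In the product a six-membered ring is fused to a five-membered ring, and the double bond of the six-membered ring carries the fluorine.

The step drawn here, read from left to right, is an intramolecular Diels-Alder reaction.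

Where do the structures behind the energies come from? The saddle point and the minima on both sides were optimised at B3LYP-D3(BJ)/def2-SVP. At the saddle point the two rings meet at C7-C3, and the ring fusion is cis. Every other level named in this text is a single point on those structures. Here the level is B3LYP-D3(BJ)/def2-SVP in the gas phase, energies are told in electronic energy and a barrier is measured from the reactant at its lowest located minimum, save where something else is named.

Two questions are open. How far does the barrier differ from level to level, and how high is it at each level?

Take the shifts, beginning with a change of functional. Within one basis set, from B3LYP-D3(BJ)/def2-SVP to B3LYP/def2-SVP//B3LYP-D3(BJ)/def2-SVP the barrier, counted from the reactant at its lowest located minimum, rises by 6.8 kcal/mol; both barriers are in electronic energy in the gas phase.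

Now the functional stays and the basis set changes. In one case, from B3LYP-D3(BJ)/def2-SVP to B3LYP-D3(BJ)/6-31G(d)//B3LYP-D3(BJ)/def2-SVP the barrier, counted from the reactant at its lowest located minimum, moves by 0.3 kcal/mol: the two values count as about the same; both barriers are in electronic energy in the gas phase. In the other, from B3LYP-D3(BJ)/def2-SVP to B3LYP-D3(BJ)/def2-TZVP//B3LYP-D3(BJ)/def2-SVP the barrier, counted from the reactant at its lowest located minimum, rises by 2.9 kcal/mol; both barriers are in electronic energy in the gas phase.

Two levels with other functionals remain. For one of them, from B3LYP-D3(BJ)/def2-SVP to ωB97M-V/def2-TZVP//B3LYP-D3(BJ)/def2-SVP the barrier, counted from the reactant at its lowest located minimum, rises by 4.9 kcal/mol; both barriers are in electronic energy in the gas phase. For the other, from B3LYP-D3(BJ)/def2-SVP to ωB97X-D/6-311+G(d,p)//B3LYP-D3(BJ)/def2-SVP the barrier, counted from the reactant at its lowest located minimum, rises by 5.3 kcal/mol; both barriers are in electronic energy in the gas phase.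

What are the barriers themselves, taken in that order? One set of structures, the saddle point and the minima on both sides as optimised at B3LYP-D3(BJ)/def2-SVP, gives a barrier in electronic energy above the reactant at its lowest located minimum in the gas phase of 29.8 kcal/mol at B3LYP-D3(BJ)/def2-SVP, 36.6 kcal/mol at B3LYP/def2-SVP, 29.5 kcal/mol at B3LYP-D3(BJ)/6-31G(d), 32.7 kcal/mol at B3LYP-D3(BJ)/def2-TZVP, 34.7 kcal/mol at ωB97M-V/def2-TZVP and 35.1 kcal/mol at ωB97X-D/6-311+G(d,p).

What remains is the energy of the product against that of the reactant, level by level. The geometry's own level gives a -31.6 kcal/mol reaction energy between the reactant and the product, each at its lowest located minimum, in electronic energy at B3LYP-D3(BJ)/def2-SVP in the gas phase. Next comes a -27.2 kcal/mol reaction energy between the reactant and the product, each at its lowest located minimum, in electronic energy at B3LYP/def2-SVP//B3LYP-D3(BJ)/def2-SVP in the gas phase. One other basis set brings a -32.2 kcal/mol reaction energy between the reactant and the product, each at its lowest located minimum, in electronic energy at B3LYP-D3(BJ)/6-31G(d)//B3LYP-D3(BJ)/def2-SVP in the gas phase. Another brings a -26.6 kcal/mol reaction energy between the reactant and the product, each at its lowest located minimum, in electronic energy at B3LYP-D3(BJ)/def2-TZVP//B3LYP-D3(BJ)/def2-SVP in the gas phase. One of the other functionals brings a -36.4 kcal/mol reaction energy between the reactant and the product, each at its lowest located minimum, in electronic energy at ωB97M-V/def2-TZVP//B3LYP-D3(BJ)/def2-SVP in the gas phase. The remaining level brings a -36.5 kcal/mol reaction energy between the reactant and the product, each at its lowest located minimum, in electronic energy at ωB97X-D/6-311+G(d,p)//B3LYP-D3(BJ)/def2-SVP in the gas phase.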